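The bonds to account for in `C1C[C:5](=[O+:6][O-:1])C1.CC(C)(C)[SH:8]>>CC(C)(C)[S:8][C:5]1([O:6][OH:1])CCC1` are C5-S8 and O1-H8, which form, and S8-H8, which breaks. The step drawn here, read from left to right, is an addition of the S-H bond of a single thiol molecule across a carbonyl oxide, computed in the gas phase. Partner A is `[O-:1][O+:6]=[C:5]1CCC1`, which bears O1, C5 and O6, and partner B is `CC(C)(C)[SH:8]`, which bears H8 and S8.

Partner A carries a four-membered carbon ring. C5 belongs to that ring and is drawn with a double bond to O6. O6 bears a formal positive charge and is joined to O1, which bears a formal negative charge. The two ring neighbours of C5 are methylene carbons. Partner B has a tert-butyl group on S8, and S8 also holds H8. In the product, C5 holds S8, O6 and its two ring neighbours, while the former H8 sits on O1 at the end of the oxygen chain. C5-O6 drops to a single bond, and neither formal charge remains.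

How long are the three bonds at the transition state? The optimised structure has lengths of 2.66 Å for C5-S8 and 1.58 Å for O1-H8 and 1.45 Å for S8-H8 at the transition state. As reference points, the path has an S8-H8 distance of 1.37 Å at the reactant end of the path, alongside a C5-S8 distance of 1.85 Å at the product end of the path and an O1-H8 distance of 0.98 Å.

Lengths are one measure, and electron sharing is another. Here, the charges are IAO charges and the bond orders are of Wiberg's kind, in the IAO basis, at B3LYP-D3(BJ)/def2-SVP. In those terms, how far has each bond come? The saddle point carries C5-S8 with a bond order of 0.24 at the transition state, O1-H8 with a bond order of 0.21 and S8-H8 with a bond order of 0.76. The double bond drawn in partner A appears as C5-O6 with a bond order of 1.41. Set against both ends of the path, C5-S8 stands at 23% of its change in bond order, O1-H8 stands at 19% of its change in bond order and S8-H8 stands at 18% of its change in bond order. The three forming and breaking bonds have made 20% of their change in bond order on average, and the transition state is early.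

Does H8 move between S8 and O1 in a stage of its own? Along the path the bonds change in one stage, and along the path O1-H8 and S8-H8 change together. O1-H8 and S8-H8 are about equally far along at the transition state.

Which partner gives up electrons on the way to the saddle point? Partner B has given up 0.03 e of charge at the transition state, and partner A has taken up 0.03 e of charge at the transition state.

The remaining questions concern energies, and unless the sentence names something else, read every energy as free energy (low modes after Grimme, 1 M) at B3LYP-D3(BJ)/def2-TZVP on geometries from B3LYP-D3(BJ)/def2-SVP in the gas phase and every barrier as measured from the separated molecules. What does it cost to bend each partner into its shape at the saddle point? In the calculation, the electronic distortion energy of partner B at B3LYP-D3(BJ)/def2-SVP in the gas phase, 3.3 kcal/mol, is smaller than that of partner A, 7.2 kcal/mol. And what do the two bent partners gain from each other? The calculation finds an electronic interaction energy of -22.1 kcal/mol between the two distorted partners at the transition state at B3LYP-D3(BJ)/def2-SVP in the gas phase.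

How high is the barrier? In the computed profile, with the saddle point and the minima on both sides kept as optimised at B3LYP-D3(BJ)/def2-SVP, the barrier in free energy (low modes after Grimme, 1 M) above the separated molecules in the gas phase comes to 3.6 kcal/mol at B3LYP-D3(BJ)/6-31G(d), 8.6 kcal/mol at ωB97X-D/6-311+G(d,p), 4.5 kcal/mol at ωB97X-D/def2-SVP and 7.0 kcal/mol at B3LYP-D3(BJ)/def2-TZVP. Where does the step end? For the step as a whole, the calculation gives a reaction energy that comes to -24.5 kcal/mol between the separate, relaxed molecules of the two sides, in free energy (low modes after Grimme, 1 M) at B3LYP-D3(BJ)/def2-TZVP//B3LYP-D3(BJ)/def2-SVP in the gas phase.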